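`C=C/[CH:8]=[N+:3](/C)[O-:4].CO/[CH:1]=[CH:6]/C>>C=C[C@@H:8]1[N:3](C)[O:4][C@@H:6](C)[C@@H:1]1OC`

`C=C/[CH:8]=[N+:3](/C)[O-:4].C/[CH:6]=[CH:1]/CO>>C=C[C@H:8]1[N:3](C)[O:4][C@H:6](C)[C@H:1]1CO`

One class holds both reactions shown: taken from left to right as drawn, either one is a 1,3-dipolar cycloaddition of a nitrone to an alkene.

The same nitrone stands on the left-hand side of the methoxy member and of the hydroxymethyl member: C8 is double-bonded to N3 and carries a vinyl group, while N3 carries a methyl group and O4. N3 bears a formal positive charge and O4 a formal negative one. Beside the nitrone stands an open-chain alkene with a double bond between C1 and C6, and C6 bears a methyl group in both members. The right-hand side of each member is a single molecule, a saturated five-membered ring of C8, N3, O4, C6 and C1, with no formal charges. This ring has two bonds that the left-hand side lacks: C8-C1 forms and O4-C6 forms. C8-N3 drops to a single bond, and C1-C6 drops to a single bond. The changed group sits on C1 on both sides of each reaction, directly on an atom whose bonds change. In the methoxy member, this group is joined to C1 through its oxygen atom. In the hydroxymethyl member, it is joined to C1 through its carbon atom, and its oxygen atom lies one bond beyond that carbon.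

The four reaction energies are electronic energies, computed for the gas phase; lower means more negative or less positive, and a lower member is named only where the two differ by more than 1.0 kcal/mol; structures are not part of the comparison: reactants and products are those optimised at B3LYP-D3(BJ)/def2-SVP for both levels; right-hand side less left-hand side, taken between the separate, relaxed molecules of the two sides: that is either member's reaction energy.

At B3LYP-D3(BJ)/def2-SVP the methoxy member shows a reaction energy of -19.1 kcal/mol, the hydroxymethyl member one of -28.8 kcal/mol, so that the hydroxymethyl member lies 9.7 kcal/mol lower.

At ωB97M-V/def2-TZVP, -26.2 kcal/mol is computed as the reaction energy of the methoxy member, -34.3 kcal/mol as that of the hydroxymethyl member: the hydroxymethyl member is lower in reaction energy by 8.1 kcal/mol.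

The hydroxymethyl member's reaction energy less the methoxy member's equals the energy of an exchange on paper, in which the hydroxymethyl member's reaction runs forwards and the methoxy member's backwards.

The methoxy member's reaction energy shifts by -7.1 kcal/mol between B3LYP-D3(BJ)/def2-SVP and ωB97M-V/def2-TZVP; the hydroxymethyl member's shifts by -5.5 kcal/mol: the difference goes from -9.7 kcal/mol to -8.1 kcal/mol, a change of 1.6 kcal/mol.

Within the class (534 counted pairs from 643 reactions), the median sizes are 3.7 kcal/mol for the shift of a reaction energy and 0.8 kcal/mol for the change of a difference; in eight pairs out of ten the change stays at 1.6 kcal/mol or less; of 385 pairs with a lower member at B3LYP-D3(BJ)/def2-SVP, that member is still the lower at ωB97M-V/def2-TZVP in 341, the other one in 1, and the call is too close in 43; the pairs counted for the class include this pair.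

In the case of one more pair from this class, carry the difference at B3LYP-D3(BJ)/def2-SVP over unchanged; eight times out of ten the difference at ωB97M-V/def2-TZVP lies within 1.6 kcal/mol of that; the ranking is kept in 341 of 385 ranked pairs; a difference changes by 0.8 kcal/mol in the median, a reaction energy on its own shifts by 3.7 kcal/mol: at least twice as much; the counts compare one setting with the other and give no verdict on either level.

Held against that rule, this pair's difference changes by 1.6 kcal/mol, within the rule's 1.6 kcal/mol; the ranking is the same both times: the hydroxymethyl member lies lower at B3LYP-D3(BJ)/def2-SVP and at ωB97M-V/def2-TZVP.

How often such an estimate holds was counted on some computed cases of the class; for further cases it may hold less often.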